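Bonds to make and break, read by label off `C[C:7]#[N+:5][N-:8][C:2](c1cccc(Cl)c1)=[CH2:4]>>C[C:7]1=[N:5][N:8]=[C:2](c2cccc(Cl)c2)[CH2:4]1`. The step drawn here, read from left to right, is a 1,5-electrocyclisation of an N-vinyl nitrile imine. The one new bond is C7-C4, between the carbon of the triple bond and the methylene end of the vinyl group, and it closes the ring. No pair of bonded atoms comes apart as drawn; what goes is one bond out of a multiple bond, at two places. C7-N5 is a triple bond on the left and a double bond on the right. C2-C4 drops to a single bond. N8-C2 rises to a double bond, which gives C2 a new double-bond partner.

The left side is one open-chain molecule, `[CH2:4]=[C:2]([N-:8][N+:5]#[C:7]C)c1cccc(Cl)c1`. It carries two formal charges: plus on N5, minus on N8. The right side is also one molecule, `C[C:7]1=[N:5][N:8]=[C:2](c2cccc(Cl)c2)[CH2:4]1`, a neutral five-membered ring with two adjacent nitrogens, and neither nitrogen bears a formal charge there. On the reacting carbons, C7 bears a methyl group, C2 bears a chlorophenyl ring with the chlorine meta to the point of attachment, and C4 bears two hydrogens.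

Throughout this class one molecule becomes another; everything here is at B3LYP-D3(BJ)/def2-SVP in the gas phase, the geometries and harmonic frequencies too; both reaction energies are differences between the reactant and the product, each at its lowest located minimum, product side less reactant side; 298.15 K, every species an ideal gas at 1 atm. This step's reaction energy: -41.1 kcal/mol in electronic energy, -37.2 kcal/mol in free energy; the correction is +3.9 kcal/mol. Of this correction +0.6 kcal/mol is zero-point energy and thermal enthalpy and +3.3 kcal/mol the entropy term. Across all classes, over 14,077 computed steps in which one molecule becomes another (none larger than 26 non-hydrogen atoms), the median correction is 0.0 kcal/mol, four in five from -1.7 kcal/mol to +2.8 kcal/mol; without a class to go by, the estimate is the electronic reaction energy itself, give or take 2.8 kcal/mol. In this one class 133 steps are counted: median correction +3.5 kcal/mol, four fifths of them between +2.4 kcal/mol and +4.0 kcal/mol; this step's own correction lies inside that range. The reaction energy in free energy of a further step of this class is estimated by its electronic reaction energy plus 3.5 kcal/mol, the margin being 1.1 kcal/mol, that range's farthest reach from its median; both margins are on the correction between the two kinds of energy, neither on the level's own error. Worked on this step, the rule by the count of molecules keeps -41.1 kcal/mol; computed: -37.2 kcal/mol; 3.9 kcal/mol apart, outside the count's margin of 2.8 kcal/mol. The class's rule, worked likewise: -41.1 kcal/mol plus 3.5 kcal/mol gives -37.6 kcal/mol, 0.4 kcal/mol from the computed -37.2 kcal/mol, inside the class's margin of 1.1 kcal/mol; of the two the class's rule lands nearer. This step's electronic reaction energy is better taken from ωB97M-V/def2-TZVP, which on the same geometries gives -51.3 kcal/mol.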